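The forecaster had the structures, the list of bonds that change, the level, the medium and the question. It had no energy, length, bond order or charge from the calculation. The reaction as drawn is `C[C@@H:2]([OH:4])[C@@H:6](N)[C:9]#N>>C/[CH:2]=[CH:6]/N.N#[C:9][OH:4]`. In `C[C@@H:2]([OH:4])[C@@H:6](N)[C:9]#N`, C2 bears a methyl group and the hydroxyl oxygen O4, C6 bears an amino group and the cyano carbon C9, and C2 and C6 are bonded to each other. O4-C9 forms, C6-C9 and C2-O4 break, and C2-C6 rises to a double bond, which leaves `C/C=C/N` and `N#CO`.

The forecaster pictured C2, O4, C9 and C6 as a four-membered cyclic array. It judged this a poorly overlapping geometry for a thermal reorganisation of sigma bonds. The forecaster argued that no catalyst or solvent would help. The bookkeeping was thought to be unfavourable: two sigma bonds would break while one sigma bond and one pi bond would form. The forecaster reasoned that the nitrile would also have to bend to accept the oxygen. The step was expected to be clearly uphill, and its barrier should be of the order found for forbidden-like four-centre rearrangements. Since the step should be uphill, the transition state was expected to resemble the products. The forecaster expected C2-O4 to be well stretched at that point. It expected C6-C9 to be stretched further still. The forecaster reasoned that the carbon-carbon cleavage would lag less once the oxygen had begun to bond to C9. The forecaster concluded that the transition state would be late.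

The calculation now takes over. Energies are given in electronic energy at ωB97M-V/def2-TZVP//B3LYP-D3(BJ)/def2-SVP in the gas phase, unless something else is named, and a barrier is counted from the minimum at the reactant end of the path. How high is the climb? On the geometries optimised at B3LYP-D3(BJ)/def2-SVP, the saddle point's and those of the minima on both sides, the barrier in electronic energy above the minimum at the reactant end of the path in the gas phase comes to 75.5 kcal/mol at B3LYP-D3(BJ)/def2-SVP, 85.1 kcal/mol at M06-2X/def2-TZVP and 82.2 kcal/mol at ωB97M-V/def2-TZVP. The blind forecast of 62.0 kcal/mol for the barrier in electronic energy above the minimum at the reactant end of the path at ωB97M-V/def2-TZVP//B3LYP-D3(BJ)/def2-SVP in the gas phase came out 20.2 kcal/mol too low. For the step as a whole, the computed profile has a reaction energy of 27.9 kcal/mol in electronic energy between the minima at the two ends of the path at ωB97M-V/def2-TZVP//B3LYP-D3(BJ)/def2-SVP in the gas phase.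

Now the geometry of the saddle point, beginning with the oxygen's old bond. The optimised structures have C2-O4 measuring 1.41 Å at the reactant end of the path and C2-O4 measuring 1.96 Å at the transition state. The forecast of 1.95 Å for C2-O4 came out 0.01 Å too short, which counts as a hit. The carbon-carbon bond to the cyano group comes next, with C6-C9 measuring 1.48 Å at the reactant end of the path and C6-C9 measuring 1.60 Å at the transition state. The forecast of 2.10 Å for C6-C9 came out 0.50 Å too long. For the third bond the optimised structures have O4-C9 measuring 1.51 Å and O4-C9 measuring 1.29 Å at the product end of the path.

Lengths alone leave open how far each bond has travelled, and a convention is needed for that: the bond orders are of Wiberg's kind, in the IAO basis and the charges are IAO charges, at B3LYP-D3(BJ)/def2-SVP. The bond order of C2-O4 at the transition state, 0.42, is smaller than that of C6-C9, 0.79. The saddle point also carries an O4-C9 bond order of 0.72 at the transition state and a C2-C6 bond order of 1.10. Oxygen carries -0.53 e on O4 at the reactant end of the path and -0.47 e on O4 at the transition state. The cyano carbon carries 0.09 e on C9 at the reactant end of the path and 0.20 e on C9 at the transition state.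

What of the sequence of events? Along the path O4-C9 and C2-O4 change together, and along the path C6-C9 lags behind C2-O4. Counted as progress, O4-C9 has covered 61% of the way to its product bond order at the transition state, and C2-O4 has covered 57% of the way to its product bond order. For the carbon-carbon bond, C6-C9 has covered 22% of the way to its product bond order. Over the whole array, the three forming and breaking bonds have made 47% of their change in bond order on average. The blind forecast that the transition state would be late does not hold: this is a central transition state.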